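Look at the two molecules as drawn before you think about any energy. The diene is `CC(=O)O/[CH:7]=[CH:9]/[CH:1]=[CH2:5]`: four carbons in a row, C7, C9, C1 and C5, with an acetoxy group bound through its oxygen to C7 and a plain methylene end at C5. Its partner is `O=C[C:4](Br)=[CH2:2]`: here C4 bears both the bromine and the aldehyde group, and C2 is a methylene end.

Which atoms meet? Read the product, `CC(=O)O[C@H:7]1[CH:9]=[CH:1][CH2:5][C@@:4](Br)(C=O)[CH2:2]1`. C5-C4 forms and C7-C2 forms, so the carbon with the acetoxy group becomes the neighbour of the former methylene C2. C5-C1 drops to a single bond, C9-C7 drops to a single bond, and C4-C2 drops to a single bond. C1-C9 rises to a double bond. The product is a cyclohexene with the acetoxy group, the bromine and the aldehyde group on it.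

What does the saddle point look like? The reacting atoms form a ring of six atoms there, the diene is s-cis, and the approach is endo. That geometry, like those of the minima on both sides, was optimised at B3LYP-D3(BJ)/def2-SVP, and the other levels are single points on those same geometries.

Now you need a convention, and it is said once: energies are given in electronic energy at B3LYP-D3(BJ)/def2-SVP in the gas phase, unless something else is named, and a barrier is counted from the separated molecules.

Here are the questions to keep open. What does the dispersion term do to the height of this barrier? What does a change of level do to it? How high is the barrier at each of the three levels?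

Take the dispersion term to begin with: at B3LYP-D3(BJ)/def2-SVP, in electronic energy, the D3(BJ) dispersion term lowers the barrier, counted from the separated molecules, by 11.2 kcal/mol. Next, the change of level: going from B3LYP-D3(BJ)/def2-SVP to M06-2X/def2-TZVP//B3LYP-D3(BJ)/def2-SVP, in electronic energy in the gas phase, raises the barrier, counted from the separated molecules, by 6.5 kcal/mol.

And the heights themselves? For this one saddle point, on the geometries optimised at B3LYP-D3(BJ)/def2-SVP, the saddle point's and those of the minima on both sides, the barrier in electronic energy above the separated molecules in the gas phase comes to 8.3 kcal/mol at B3LYP-D3(BJ)/def2-SVP, 19.4 kcal/mol at B3LYP/def2-SVP and 14.7 kcal/mol at M06-2X/def2-TZVP.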